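`CO[C:7](=O)[C@:4]1(C)[CH:3]=[CH:5][C:8](c2ccoc2)=[CH:6]1>>CO[C:7](=O)[C@@H:6]1[C:4](C)=[CH:3][CH:5]=[C:8]1c1ccoc1`

`CO[C:7](=O)[C@@:4]1(C)[CH:3]=[CH:5][C:8](c2cc(F)cc(F)c2)=[CH:6]1>>CO[C:7](=O)[C@H:6]1[C:4](C)=[CH:3][CH:5]=[C:8]1c1cc(F)cc(F)c1`

Each of the two reactions drawn here, read from left to right, is a [1,5]-sigmatropic shift of an acyl group around a cyclopentadiene ring.

The single change between the two structures is the group on C8: a 3-furyl group in the 3-furyl member, a 3,5-difluorophenyl group in the 3,5-difluorophenyl member. Every other atom is common to both. Each reactant is a five-membered carbocycle that runs C4, C3, C5, C8, C6, with ring double bonds drawn at C5-C3 and C6-C8. C4 is the saturated ring carbon, with its configuration drawn; it carries a methyl group and a methyl ester group, whose carbonyl carbon is C7. C3, C5 and C6 each carry one hydrogen.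

The same bonds change in both reactions. C7-C4 breaks and C7-C6 forms in the same step. The ester group thereby passes from C4 to the adjacent ring carbon C6, and the methyl group stays on C4. Within the ring, C4-C3 and C8-C5 each rise to a double bond. C6-C8 and C5-C3 each drop to a single bond.

The changed group stands next to a reacting atom: C8 is bonded directly to C6, the carbon that gains the ester group, and lies two bonds from C4, the carbon that gives it up. Each product is again a cyclopentadiene. Its saturated ring carbon is now C6, which bears the ester group and one hydrogen and has its configuration drawn.

Either member's barrier starts from the reactant at its lowest located minimum; the level B3LYP-D3(BJ)/def2-SVP and the gas phase apply to every barrier here; no lower barrier is named where the two lie within 1.0 kcal/mol; the geometries come from B3LYP-D3(BJ)/def2-SVP for both kinds of energy, the harmonic frequencies from the same level; 298.15 K and 1 atm, ideal gas, are the conditions of the free energies. In electronic energy, the 3-furyl member has a barrier of 28.0 kcal/mol and the 3,5-difluorophenyl member one of 26.5 kcal/mol: the 3,5-difluorophenyl member has the lower barrier, by 1.5 kcal/mol. In free energy the barrier is 27.8 kcal/mol for the 3-furyl member and 27.1 kcal/mol for the 3,5-difluorophenyl member; at 0.7 kcal/mol apart the two are too close to call. The 3-furyl member's barrier moves by -0.2 kcal/mol from electronic energy to free energy, the 3,5-difluorophenyl member's by +0.6 kcal/mol; with its sign, as the 3,5-difluorophenyl member's barrier less the 3-furyl member's, the gap reads -1.5 kcal/mol and then -0.7 kcal/mol: a move of 0.8 kcal/mol. Across 119 counted pairs of 98 reactions in this class, the median size of a barrier's move is 0.6 kcal/mol, that of a gap's move 0.4 kcal/mol; 1.1 kcal/mol or less is the move of eight gaps in ten; the order that is called in electronic energy, in 33 pairs, stands in free energy in 24, is turned round in none and is too close to call in 9; this pair is among those counted. When a further pair of the class is taken up, the gap in electronic energy carries over to free energy as it is, within 1.1 kcal/mol in eight cases of ten; a barrier by itself moves by 0.6 kcal/mol in the median, more than a gap (0.4 kcal/mol) but less than twice as far; the 1.1 kcal/mol comes from the spread of the gaps' moves and says nothing of the error of the harmonic treatment. This pair's gap moves by 0.8 kcal/mol, within the allowance of 1.1 kcal/mol; the pair's order, called in electronic energy, comes too close to call in free energy.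

How often such an estimate holds was counted on some computed cases of the class; for further cases it may hold less often.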